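`N#C[C:1]#[N+:7][O-:8].COC(=O)[C:2](NC(C)=O)=[CH2:9]`

Notes to self on the nitrile oxide addition, forecast against calculation. The forecaster thought at once of a cycloaddition in which both new bonds would be made in a single transition state. What the drawings show is this. One molecule carries a cyano group on C1, and C1 is triply bonded to N7, which bears the formal positive charge next to the negatively charged O8. The other molecule is an alkene whose C2 carries both a methyl ester group and an acetamido group, while C9 is a plain methylene end. In the reaction C1-C2 forms and O8-C9 forms, so a five-membered ring closes in the product, and C2 ends up with four non-hydrogen neighbours. The whole thing, with labels: `N#C[C:1]#[N+:7][O-:8].COC(=O)[C:2](NC(C)=O)=[CH2:9]>>COC(=O)[C@:2]1(NC(C)=O)[C:1](C#N)=[N:7][O:8][CH2:9]1`. For naming, partner A is `N#C[C:1]#[N+:7][O-:8]`, which bears C1, N7 and O8, and partner B is `[CH2:9]=[C:2](NC(C)=O)C(=O)OC`, which bears C2 and C9.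

Now the forecaster's reasoning. The forecaster judged the electronic pairing of the two molecules to be poor. It reasoned that the cyano group should make C1 electrophilic. It thought that the acetamido nitrogen would push electron density onto C9, and that C2 with its ester would be the electron-poor end of the alkene. The forecaster argued that this way of joining would put electrophile next to electron-poor carbon and nucleophilic oxygen next to nucleophilic carbon, so that neither new bond would get a good pairing. The forecaster also expected the approach of C1 to a carbon with two substituents to cost something extra. From both points it expected a barrier above that of a well-paired case of the same reaction type.

On geometry, the forecaster reasoned that two equally mismatched bonds should leave little skew between them. It expected the carbon-carbon contact to stay somewhat longer at the doubly substituted carbon, and it expected the oxygen-carbon contact at the open methylene end to be a little shorter. The forecaster thought that such ring closures should release a lot of energy. With both contacts expected to be still long, it pictured a transition state that would look like the separate reactants.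

On to the calculation, geometry before energy. The reacting atoms form a ring of five atoms at the saddle point, with the ester carbonyl group and the reacting double bond in the s-trans arrangement. For the carbon-carbon contact the optimised structure has a C1-C2 distance of 2.26 Å at the transition state, against a C1-C2 distance of 1.54 Å at the product end of the path. On that distance: the blind forecast of 2.25 Å for C1-C2 at the transition state came out 0.01 Å too short, which counts as a hit. The oxygen end comes with an O8-C9 distance of 2.16 Å, to be set beside an O8-C9 distance of 1.45 Å at the product end of the path. The blind forecast of 2.18 Å for O8-C9 at the transition state came out 0.02 Å too long, which counts as a hit.

Next question: how far have the bonds come at this point? A convention to note for later use: bond orders are Wiberg bond orders in the IAO basis and charges are IAO charges, at B3LYP-D3(BJ)/def2-SVP. By that measure C1-C2 has made 28% of its change in bond order at the transition state, and O8-C9 has made 32% of its change in bond order. Averaged, the two forming bonds have made 30% of their change in bond order on average. The path itself is simple to write down: along the path O8-C9 and C1-C2 change together. Where the saddle point lies along the way from reactants to ring is then settled: the blind forecast that the transition state would be early holds: the transition state is early.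

A side look at charge flow between the two molecules, worth keeping in the notes: partner A has taken up 0.10 e of charge at the transition state. The frontier orbitals can be put next to it: the gap from the HOMO of partner A to the LUMO of partner B at B3LYP-D3(BJ)/def2-SVP, 7.0 eV, is larger than the gap from the HOMO of partner B to the LUMO of partner A at B3LYP-D3(BJ)/def2-SVP, 4.3 eV.

Last, the energies. The convention, once and for all: barriers are counted from the separated molecules; unless something else is named they are given in electronic energy, in the gas phase, at ωB97M-V/def2-TZVP//B3LYP-D3(BJ)/def2-SVP. Splitting the climb at the geometry level into its parts, the 23.8 kcal/mol of electronic energy to distort partner A, the 6.4 kcal/mol of electronic energy to distort partner B and the electronic interaction energy of -18.3 kcal/mol between them add up to the barrier of 11.9 kcal/mol in electronic energy above the separated molecules at B3LYP-D3(BJ)/def2-SVP in the gas phase. The ring closure as a whole has a reaction energy in electronic energy between the separate, relaxed molecules of the two sides at ωB97M-V/def2-TZVP//B3LYP-D3(BJ)/def2-SVP in the gas phase that comes to -44.8 kcal/mol. The number to remember for the climb is a barrier in electronic energy above the separated molecules at ωB97M-V/def2-TZVP//B3LYP-D3(BJ)/def2-SVP in the gas phase that comes to 15.2 kcal/mol. As for the height, the blind forecast of 15.5 kcal/mol for the barrier in electronic energy above the separated molecules at ωB97M-V/def2-TZVP//B3LYP-D3(BJ)/def2-SVP in the gas phase came out 0.3 kcal/mol too high, which counts as a hit.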